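Follow the step `C/[C:9](c1cccc([N+](=O)[O-])c1)=[S+:7]\[O-:8].FC(F)(F)[C:2]#[C:1]C(F)(F)F>>C[C@@:9]1(c2cccc([N+](=O)[O-])c2)[S:7][O:8][C:1](C(F)(F)F)=[C:2]1C(F)(F)F` from the reactant end to the product end, and state where its transition state lies and how high its barrier is.

The reacting atoms form a ring of five atoms: C9, S7, O8, C1 and C2. Three of them come from the sulfine `C/[C:9](=[S+:7]\[O-:8])c1cccc([N+](=O)[O-])c1`. There C9 carries a methyl group and a nitrophenyl group and is double-bonded to S7, S7 bears a formal positive charge, and O8, bonded to S7, bears a formal negative charge. The other two, C1 and C2, are the triple-bonded carbons of the alkyne `FC(F)(F)C#CC(F)(F)F`, and each carries a trifluoromethyl group. The methyl group, the nitrophenyl group and the two trifluoromethyl groups all stand outside the ring of reacting atoms. The step drawn here, read from left to right, is a 1,3-dipolar cycloaddition of a sulfine (a thiocarbonyl oxide) to an alkyne.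

Two bonds form, C9-C2 and O8-C1. C9-S7 drops to a single bond, and C2-C1 drops to a double bond. Reading around the ring of the drawn product, C9 is bonded to S7, S7 to O8, O8 to C1, C1 to C2, and C2 back to C9. In that drawing C9 holds four single bonds, to S7, to C2, to the methyl carbon and to the nitrophenyl ring, and the formal charges on S7 and O8 are gone.

What follows is electronic energy at B3LYP-D3(BJ)/def2-SVP in the gas phase wherever nothing else is named, with each barrier counted from the complex of the two partners. Also, the charges are IAO charges and the bond orders are of Wiberg's kind, in the IAO basis. The atoms to look at are C9 and C2 on one side and O8 and C1 on the other, the pairs that the two new bonds join. At 2% of the stretch of the path in which the bonds change the electronic energy at B3LYP-D3(BJ)/def2-SVP in the gas phase is 8.2 kcal/mol above the complex of the two partners, with C9-C2 at 2.80 Å (bond order 0.04), O8-C1 at 2.44 Å (0.08).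

Where on the path does the transition state lie? The transition state comes at 39% of the stretch of the path in which the bonds change. Judged by how far the bond changes have come, the transition state is early. Along the path the bonds change in one stage.

How high is the barrier at that point? The calculation gives a barrier in electronic energy above the complex of the two partners at B3LYP-D3(BJ)/def2-SVP in the gas phase that comes to 14.2 kcal/mol. Beside it stands a barrier in electronic energy above the complex of the two partners at ωB97M-V/def2-TZVP//B3LYP-D3(BJ)/def2-SVP in the gas phase that comes to 20.5 kcal/mol.

Attention now turns to C9-C2 and O8-C1 on the product side of the transition state. At 76% of the stretch of the path in which the bonds change the electronic energy at B3LYP-D3(BJ)/def2-SVP in the gas phase is 13.0 kcal/mol below the complex of the two partners, with C9-C2 at 1.98 Å (bond order 0.75), O8-C1 at 1.44 Å (0.98). At 76% of that stretch the path is not yet at its end: the energy there lies 40.4 kcal/mol above the minimum at the product end of the path. The calculation puts the whole step at a -53.4 kcal/mol reaction energy in electronic energy between the minima at the two ends of the path at B3LYP-D3(BJ)/def2-SVP in the gas phase. The def2-SVP basis is too small for the bonds of oxidised sulfur. B3LYP-D3(BJ)/def2-SVP puts this step's reaction energy too low: on the same geometries ωB97M-V/def2-TZVP gives -47.7 kcal/mol.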